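`Fc1cccc([N:8]=[N+:2]=[N-:3])c1.COC(=O)C[C:4]#[CH:6]>>COC(=O)C[c:4]1[n:8](-c2cccc(F)c2)[n:2][n:3][cH:6]1`

`N#CC[N:8]=[N+:2]=[N-:3].COC(=O)C[C:4]#[CH:6]>>COC(=O)C[c:4]1[n:8](CC#N)[n:2][n:3][cH:6]1`

The two reactions drawn here belong to one class: read from left to right, each is a 1,3-dipolar cycloaddition of an azide to an alkyne.

Both reactions share the same alkyne: C4 and C6 are joined by a triple bond, C6 carries a hydrogen, and C4 carries a methylene carbon attached to a methyl ester group. Both also share the azide chain of N8, N2 and N3, in which N2 bears a formal positive charge, N3 bears a formal negative charge, and N8 carries the substituent. In the 3-fluorophenyl member and the cyanomethyl member alike, two bonds form in the same step: N8-C4 and N3-C6. Neither drawing has a bond that breaks: N2-N3 and C4-C6 both remain as bonds of the new ring. The one group that differs stands directly on N8, an atom that takes a new bond. In the 3-fluorophenyl member, this group is a benzene ring joined to N8 through one ring carbon, with a fluorine atom meta to that carbon. In the cyanomethyl member, it is a methylene carbon joined to N8 and carrying a cyano group. Each product contains a five-membered ring of three nitrogen atoms and two carbon atoms. In each product, N8 is bonded to C4, and the varied group and the ester side chain stand on neighbouring ring atoms, while C6 retains its hydrogen and is bonded to N3.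

Gaps of 1.0 kcal/mol or less are left uncalled; the two barriers have the same kind of zero: the separated molecules; the kind of energy and the medium stay the same throughout: electronic energy, in the gas phase; the energies at both levels rest on the geometries optimised at B3LYP-D3(BJ)/def2-SVP. For the 3-fluorophenyl member the barrier at M06-2X/def2-TZVP is 19.7 kcal/mol, for the cyanomethyl member it is 18.6 kcal/mol; between the two lies a gap of 1.1 kcal/mol, the cyanomethyl member being the lower. At ωB97M-V/def2-TZVP, the 3-fluorophenyl member has a barrier of 16.8 kcal/mol and the cyanomethyl member one of 15.7 kcal/mol; between the two lies a gap of 1.1 kcal/mol, the cyanomethyl member being the lower. The 3-fluorophenyl member's barrier moves by -2.9 kcal/mol from M06-2X/def2-TZVP to ωB97M-V/def2-TZVP, the cyanomethyl member's by -2.9 kcal/mol; the gap, the cyanomethyl member's barrier less the 3-fluorophenyl member's, stays at -1.1 kcal/mol: unchanged to the tenth. Among 697 counted pairs that 504 reactions of the class form, the sizes of the moves have these medians: 2.6 kcal/mol for a barrier, 0.1 kcal/mol for a gap; for eight of ten gaps the move is 0.3 kcal/mol or less; where the gap is called at M06-2X/def2-TZVP, in 364 pairs, the order holds at ωB97M-V/def2-TZVP in 344, turns in none and is too close to call in 20; this pair is among those counted. With a further pair of the class in view, the estimate of the gap at ωB97M-V/def2-TZVP is the gap at M06-2X/def2-TZVP, to within 0.3 kcal/mol in eight cases of ten; against a gap's 0.1 kcal/mol, a barrier's own median move is 2.6 kcal/mol: twice as much or more; these numbers leave aside how near either level comes to the truth. Worked on this pair: a move of 0.0 kcal/mol, within the allowance of 0.3 kcal/mol; the cyanomethyl member has the lower barrier at M06-2X/def2-TZVP and at ωB97M-V/def2-TZVP alike: the order holds.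

How often such an estimate holds was counted on some computed cases of the class; for further cases it may hold less often.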